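Which atoms of this step gain new partners, and what already sits on them?

Begin with the groups on the reacting atoms, all of which can be read from the drawing: `[F:4][C:2][F:7].O=[N+]([O-])c1ccc([C:6]#[C:9]c2ccccc2)cc1>>O=[N+]([O-])c1ccc([C:6]2=[C:9](c3ccccc3)[C@:2]2([F:4])[F:7])cc1`.

As drawn, from left to right, this step is an addition of a singlet carbene to an alkyne (a cyclopropene forms).

The left side holds two molecules. The first is difluorocarbene: C2 is a neutral carbon with two single bonds, one to F4 and one to F7, and it carries no other substituent. The second is an alkyne with an aromatic ring on each end. Its two alkyne carbons are C6 and C9, joined by a triple bond, and neither bears a hydrogen. C6 is attached to a benzene ring with a nitro group in the para position; that group is drawn with a positive formal charge on nitrogen and a negative formal charge on one oxygen. C9 is attached to an unsubstituted phenyl ring.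

The right side holds one molecule, a cyclopropene with a three-membered ring. The atoms of that ring are C2, C6 and C9. Two bonds are new, C2-C6 and C2-C9, each joining the carbene carbon to an alkyne carbon. No atom leaves, and no bond is gone outright: C6-C9 is drawn as a triple bond on the left and as the double bond of the ring on the right. C2 now has four single bonds, to F4, F7, C6 and C9.

All energies are electronic energies in the gas phase; each reaction energy is taken between the separate, relaxed molecules of the two sides; the geometries come from B3LYP-D3(BJ)/def2-SVP and stay the same at both levels.

This step's reaction energy reads -52.0 kcal/mol at B3LYP/def2-SVP and -56.6 kcal/mol at B3LYP-D3(BJ)/def2-SVP: the reaction energy shifts by -4.6 kcal/mol.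

For this class (239 counted steps), the shift has its median at -4.7 kcal/mol; -7.8 kcal/mol to -3.3 kcal/mol holds eight of ten; this step, one of those counted, lies inside that span.

On a further step of the class, take 4.7 kcal/mol off the value at B3LYP/def2-SVP, and the result estimates its reaction energy at B3LYP-D3(BJ)/def2-SVP; the margin is 3.1 kcal/mol (how far the span above reaches from its median); the margin is on the shift between the two levels alone, not on how accurate either level is.

For this step the rule yields -52.0 kcal/mol less 4.7 kcal/mol, that is -56.7 kcal/mol; the value computed at B3LYP-D3(BJ)/def2-SVP is -56.6 kcal/mol; the difference, 0.1 kcal/mol, is inside the margin.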